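Groups at the reacting atoms, read off the drawings. The alcohol `[CH3:1][OH:6]` is methanol: its carbon C1 carries H1 and two further hydrogens and is bonded to the hydroxyl oxygen O6, and O6 carries H6. The imine `C[C:2](C)=[N:8]c1ccccc1Cl` has a double bond between C2 and N8. C2 carries two methyl groups and no hydrogen. N8 carries a benzene ring and no hydrogen, and that ring has a chlorine on the carbon adjacent to the one bonded to N8. Both molecules are neutral as drawn, with no formal charge on any atom.

With its labels, the step is drawn as `[CH3:1][OH:6].C[C:2](C)=[N:8]c1ccccc1Cl>>[CH2:1]=[O:6].C[CH:2](C)[NH:8]c1ccccc1Cl`.

The step drawn here, read from left to right, is an uncatalysed transfer of two hydrogens from an alcohol to an imine.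

On the methanol side, two bonds are lost. H1-C1 breaks at carbon, and O6-H6 breaks at oxygen. The two atoms giving up hydrogen, C1 and O6, are bonded to each other. On the imine side, two bonds are new. H1-C2 forms at carbon, and H6-N8 forms at nitrogen. The two atoms taking up hydrogen, C2 and N8, are also bonded to each other. So the hydrogen that starts on carbon ends on carbon, and the hydrogen that starts on oxygen ends on nitrogen. Between the heavy atoms, C1-O6 rises to a double bond and C2-N8 drops to a single bond. The two methyl groups, the benzene ring, the chlorine and the two remaining hydrogens on C1 keep their bonds as drawn.

Two molecules come out. One is formaldehyde, `[CH2:1]=[O:6]`, with its new carbon-oxygen double bond. The other is the amine `C[CH:2](C)[NH:8]c1ccccc1Cl`, where C2 now bears the former H1 and N8 now bears the former H6.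

B3LYP-D3(BJ)/def2-SVP, gas phase, for energies, geometries and harmonic frequencies alike; in this class two molecules meet at the saddle point, and both barriers count from the separated molecules.

Zero-point energy is what a molecule's vibrations keep at absolute zero; a barrier takes in its change from starting point to saddle point.

19.2 kcal/mol in electronic energy, 18.5 kcal/mol with zero-point energy: a correction of -0.7 kcal/mol.

Over 76 counted reactions of the class: a median of -1.3 kcal/mol, -2.0 kcal/mol to -0.7 kcal/mol for four in five.

Taking 1.3 kcal/mol off the electronic barrier of each of these reactions gave the one with zero-point energy to within 0.7 kcal/mol in at least four cases in five: the margin to keep.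

Here: 19.2 kcal/mol less 1.3 kcal/mol leaves 17.9 kcal/mol, against 18.5 kcal/mol computed: 0.6 kcal/mol apart, inside the margin. This step's electronic barrier is better taken from ωB97M-V/def2-TZVP, which on the same geometries gives 31.1 kcal/mol.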